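Student: How does the hydrogen in this aminocyclohexadiene get from one ring carbon to another, and how high is the hill it has to cross?

Tutor: Let us begin with what the drawing itself tells us. The reactant is `CN(C)[C@@H:7]1C[CH:6]=[CH:9][CH:5]=[CH:2]1`, a six-membered carbon ring. C7 is a saturated ring carbon, and it carries two things of interest: the dimethylamino group and the hydrogen H7. On one side C7 is joined to C2, on the other to an unlabelled methylene carbon, which in turn is joined to C6. The atoms C2, C5, C9 and C6 make up a diene, with double bonds drawn between C2 and C5 and between C9 and C6. In the product, `CN(C)[C:7]1=[CH:2][CH:5]=[CH:9][CH2:6]C1`, the former H7 sits on C6. That means H7-C7 breaks and H7-C6 forms. Along with that, C7-C2 rises to a double bond, C2-C5 drops to a single bond, C5-C9 rises to a double bond, and C9-C6 drops to a single bond. The nitrogen now stands on a carbon of the new diene.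

Before any number, here is what a forecaster who saw only the structures made of it. The forecaster reasoned that the hydrogen has no resting place between its two carbons, so the path should run in one continuous stage over one saddle point. It reasoned that the hydrogen would be shared between C7 and C6 on the way, so neither bond was expected to lead the other. The forecaster judged that a bridging hydrogen would stand about midway between the two carbons, so the transition state should be central. For the height, the forecaster argued that the hydrogen would have to pass through a tight arrangement while the diene buckles, and it expected the amino group to take something off the cost.

Now we follow the path itself. Two conventions are needed: energies are given in electronic energy at B3LYP-D3(BJ)/def2-SVP in the gas phase, unless something else is named, and a barrier is counted from the minimum at the reactant end of the path, and by bond order is meant the Wiberg bond order in the IAO basis.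

Look at H7 and its two carbon partners near the reactant end: at 7% of the stretch of the path in which the bonds change the electronic energy at B3LYP-D3(BJ)/def2-SVP in the gas phase is 16.3 kcal/mol above the minimum at the reactant end of the path, with H7-C6 at 2.08 Å (bond order 0.05), H7-C7 at 1.15 Å (0.83).

The next thing to ask is where the top of the hill lies. On the location of the saddle point, the blind forecast that the transition state would be central holds: judged by how far the bond changes have come, the transition state is central. The top of the path stands as a 34.3 kcal/mol barrier in electronic energy above the minimum at the reactant end of the path at B3LYP-D3(BJ)/def2-SVP in the gas phase. A second treatment of the same geometries yields a 38.7 kcal/mol barrier in electronic energy above the minimum at the reactant end of the path at ωB97M-V/def2-TZVP//B3LYP-D3(BJ)/def2-SVP in the gas phase. As for the height, the blind forecast of 34.0 kcal/mol for the barrier in electronic energy above the minimum at the reactant end of the path at B3LYP-D3(BJ)/def2-SVP in the gas phase was 0.3 kcal/mol too low, which counts as a hit.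

Does anything interrupt the way across? The blind forecast that the path would run in one stage holds: the path has a single stage.

Then there is the matter of sequence. The forecast that the two bonds would change together along the path is left without a verdict here.

Finally, keep your eye on the same three atoms close to the product end, where at 95% of the stretch of the path in which the bonds change the electronic energy at B3LYP-D3(BJ)/def2-SVP in the gas phase is 8.6 kcal/mol above the minimum at the reactant end of the path, with H7-C6 at 1.14 Å (bond order 0.86), H7-C7 at 2.02 Å (0.05).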